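`C1C[N+:8]([O-:6])=[CH:7]C1.C1CC[C:3](=[S:2])CC1`

C7-S2 and O6-C3 are the two bonds to be made in `C1C[N+:8]([O-:6])=[CH:7]C1.C1CC[C:3](=[S:2])CC1>>C1CC[C:3]2(CC1)[O:6][N:8]1CCC[C@@H:7]1[S:2]2`. As drawn, from left to right, this step is a 1,3-dipolar cycloaddition of a nitrone to a thiocarbonyl group.

What stands on the left? The nitrone `C1C[N+:8]([O-:6])=[CH:7]C1` is a ring of five atoms: N8, C7 and three methylene carbons. N8 carries a formal positive charge. O6 is bonded to N8 alone and carries a formal negative charge. C7 bears one hydrogen and is double-bonded to N8. The thiocarbonyl compound `C1CC[C:3](=[S:2])CC1` is a ring of six carbons with C3 among them. S2 is bonded to C3 alone, by a double bond, and C3 bears no hydrogen.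

Which bonds are gone? On the product side no bond is gone. C7-N8 drops to a single bond, and S2-C3 drops to a single bond.

What stands on the right? The product `C1CC[C:3]2(CC1)[O:6][N:8]1CCC[C@@H:7]1[S:2]2` holds a new ring of five atoms: C3, O6, N8, C7 and S2. This ring shares C7 and N8 with the ring of the nitrone. C3 belongs to both the new ring and the ring of six carbons, and it bears O6, S2 and two methylene carbons. C7 now bears S2, N8, one hydrogen and a ring methylene, and it is drawn as a stereocentre. N8 and O6 carry no formal charge.

One set of geometries, optimised at B3LYP-D3(BJ)/def2-SVP, serves both levels; electronic energies in the gas phase are used throughout; reaction energies are differences between the separate, relaxed molecules of the two sides. For this step the calculation gives a reaction energy of -17.2 kcal/mol at B3LYP/def2-SVP and of -26.6 kcal/mol at B3LYP-D3(BJ)/def2-SVP, a shift of -9.4 kcal/mol. Among the 40 steps counted for this class, shifts run from -9.8 kcal/mol to -6.5 kcal/mol in eight cases of ten, with a median of -7.9 kcal/mol; this step is among those counted and lies inside that span. Given a further step of the class, its reaction energy at B3LYP/def2-SVP less 7.9 kcal/mol stands for the one at B3LYP-D3(BJ)/def2-SVP, allowing 1.9 kcal/mol, as far as that span reaches from the median; that margin is on the change of level alone. On this step: -17.2 kcal/mol less 7.9 kcal/mol gives -25.1 kcal/mol; at B3LYP-D3(BJ)/def2-SVP the calculation gives -26.6 kcal/mol; the two values lie 1.5 kcal/mol apart, inside the margin.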